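Which groups sit around the bonds that must change? The drawing shows them: `C[C@H:2]1[CH:8]=[C:4](C2CCC2)[CH2:5][S:3]1(=O)=O>>C/[CH:2]=[CH:8]/[C:4](C1CCC1)=[CH2:5].O=[S:3]=O`. C2 bears a methyl group and C5 is a methylene end, and both are bonded to S3, which carries two oxygens. C4 bears the cyclobutyl group and shares the ring's double bond with C8. What must happen can also be read from the drawing. C2-S3 and C5-S3 break, and C8-C4 drops to a single bond. C2-C8 and C4-C5 each rise to a double bond.

The step drawn here, read from left to right, is a cheletropic loss of sulfur dioxide from a 3-sulfolene to a diene.

Before any number, what should these structures alone lead one to expect? The forecaster expected both carbon-sulfur bonds to break in one concerted saddle point. It reasoned that the methyl group on C2 would ease that barrier somewhat. The forecaster argued that giving up two strong carbon-sulfur bonds for one new pi bond plus conjugation should leave the step uphill.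

How high is the climb, and on what terms is it measured? A number needs its terms: what follows is electronic energy at ωB97M-V/def2-TZVP on geometries from B3LYP-D3(BJ)/def2-SVP in the gas phase wherever nothing else is named, with each barrier counted from the reactant at its lowest located minimum. The calculation finds a barrier in electronic energy above the reactant at its lowest located minimum at ωB97M-V/def2-TZVP//B3LYP-D3(BJ)/def2-SVP in the gas phase that comes to 34.5 kcal/mol. The blind forecast of 36.0 kcal/mol for the barrier in electronic energy above the reactant at its lowest located minimum at ωB97M-V/def2-TZVP//B3LYP-D3(BJ)/def2-SVP in the gas phase lies 1.5 kcal/mol over the calculated value and counts as a hit.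

Does the height depend on where the count starts? The minimum at the reactant end of the path is a starting point of its own. Taken from there, the climb shows a barrier in electronic energy above the minimum at the reactant end of the path at ωB97M-V/def2-TZVP//B3LYP-D3(BJ)/def2-SVP in the gas phase that comes to 33.3 kcal/mol.

Does it depend on the method that scores the structures? The geometries can stay as they are while the energy is evaluated anew. The barrier in electronic energy above the reactant at its lowest located minimum in the gas phase, always with the saddle point and the minima on both sides as optimised at B3LYP-D3(BJ)/def2-SVP, comes to 19.7 kcal/mol at B3LYP-D3(BJ)/def2-SVP, 32.7 kcal/mol at M06-2X/def2-TZVP, 29.6 kcal/mol at ωB97X-D/6-311+G(d,p), 28.8 kcal/mol at ωB97X-D/def2-SVP and 34.5 kcal/mol at ωB97M-V/def2-TZVP. Each shift can then be read on its own. Going from B3LYP-D3(BJ)/def2-SVP to M06-2X/def2-TZVP//B3LYP-D3(BJ)/def2-SVP, in electronic energy in the gas phase, raises the barrier, counted from the reactant at its lowest located minimum, by 13.1 kcal/mol. Likewise, going from B3LYP-D3(BJ)/def2-SVP to ωB97X-D/6-311+G(d,p)//B3LYP-D3(BJ)/def2-SVP, in electronic energy in the gas phase, raises the barrier, counted from the reactant at its lowest located minimum, by 9.9 kcal/mol. For the third method, going from B3LYP-D3(BJ)/def2-SVP to ωB97X-D/def2-SVP//B3LYP-D3(BJ)/def2-SVP, in electronic energy in the gas phase, raises the barrier, counted from the reactant at its lowest located minimum, by 9.1 kcal/mol.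

What of a surrounding continuum? Going from the gas phase to a conductor-like polarizable continuum model of acetonitrile at B3LYP-D3(BJ)/def2-SVP, in electronic energy, moves the barrier, counted from the reactant at its lowest located minimum, by 0.4 kcal/mol, which counts as about the same, and going from the gas phase to the SMD (solvation model based on density) continuum model of acetonitrile at B3LYP-D3(BJ)/def2-SVP, in electronic energy, moves the barrier, counted from the reactant at its lowest located minimum, by 0.4 kcal/mol, which counts as about the same. The second medium remains to be checked: going from the gas phase to a conductor-like polarizable continuum model of toluene at B3LYP-D3(BJ)/def2-SVP, in electronic energy, moves the barrier, counted from the reactant at its lowest located minimum, by 0.3 kcal/mol, which counts as about the same, and going from the gas phase to the SMD (solvation model based on density) continuum model of toluene at B3LYP-D3(BJ)/def2-SVP, in electronic energy, moves the barrier, counted from the reactant at its lowest located minimum, by 0.3 kcal/mol, which counts as about the same.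

Where, finally, does the step end? The path closes with a 13.9 kcal/mol reaction energy in electronic energy between the minima at the two ends of the path at ωB97M-V/def2-TZVP//B3LYP-D3(BJ)/def2-SVP in the gas phase. Beside it stands a 1.2 kcal/mol reaction energy in electronic energy between the minima at the two ends of the path at B3LYP-D3(BJ)/def2-SVP in the gas phase. The two products can also be taken apart and relaxed on their own. The calculation then reaches an 18.8 kcal/mol reaction energy in electronic energy between the separate, relaxed molecules of the two sides at ωB97M-V/def2-TZVP//B3LYP-D3(BJ)/def2-SVP in the gas phase. The blind forecast of 18.0 kcal/mol for the reaction energy in electronic energy between the separate, relaxed molecules of the two sides at ωB97M-V/def2-TZVP//B3LYP-D3(BJ)/def2-SVP in the gas phase lies 0.8 kcal/mol under the calculated value and counts as a hit.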